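`CC(=O)[N-:9][N+:2](C)=[CH2:5].N#CC[C:7]#[CH:3]>>CC(=O)[N:9]1[N:2](C)[CH2:5][C:7](CC#N)=[CH:3]1`

`CC(=O)[N-:9][N+:2](C)=[CH2:5].Fc1cccc([C:7]#[CH:3])c1>>CC(=O)[N:9]1[N:2](C)[CH2:5][C:7](c2cccc(F)c2)=[CH:3]1`

Each of the two reactions drawn here, read from left to right, is a 1,3-dipolar cycloaddition of an azomethine imine to an alkyne.

One swap separates the two: the group on C7 of the alkyne. In the cyanomethyl member, C7 carries a methylene whose other bond runs to a cyano group. In the 3-fluorophenyl member, C7 carries a benzene ring directly, with fluorine on a ring carbon meta to the point of attachment. C7 is itself a reacting atom, so the swap sits right on an atom that takes on a new bond. The alkyne's other carbon, C3, holds a hydrogen and nothing else.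

The azomethine imine is the same molecule in both. C5 is a methylene end, double-bonded to N2, which has a methyl group and the formal plus charge. N2 is joined to N9, which has an acetyl group and the formal minus charge.

Both reactions make the same changes: C5-C7 forms and N9-C3 forms. C5-N2 drops to a single bond. C7-C3, triple in the alkyne, is a double bond in the product. No connection between atoms is lost.

Each product is a five-membered ring with two neighbouring nitrogens and one carbon-carbon double bond, and neither nitrogen keeps a formal charge. Going round: N9 with its acetyl, N2 with its methyl, the C5 methylene, C7 with the swapped group, C3 with its hydrogen, back to N9.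

The two barriers have the same kind of zero: the separated molecules; two barriers that lie 1.0 kcal/mol or less apart count as too close to call; one set of geometries, from B3LYP-D3(BJ)/def2-SVP, serves both levels; electronic energy and the gas phase apply to every barrier here.

The barriers at M06-2X/def2-TZVP are 11.7 kcal/mol for the cyanomethyl member and 13.2 kcal/mol for the 3-fluorophenyl member; the gap is 1.5 kcal/mol, and the lower barrier is the cyanomethyl member's.

At ωB97M-V/def2-TZVP the calculation gives 11.3 kcal/mol for the cyanomethyl member and 12.6 kcal/mol for the 3-fluorophenyl member; between the two lies a gap of 1.3 kcal/mol, the cyanomethyl member being the lower.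

From M06-2X/def2-TZVP to ωB97M-V/def2-TZVP the cyanomethyl member's barrier moves by -0.4 kcal/mol and the 3-fluorophenyl member's by -0.6 kcal/mol: the gap (the 3-fluorophenyl member's barrier less the cyanomethyl member's) goes from +1.5 kcal/mol to +1.3 kcal/mol and so moves by 0.2 kcal/mol.

Over 259 counted pairs, made of 252 reactions of this class, a single barrier moves by a median of 1.0 kcal/mol, the gap of a pair by a median of 0.2 kcal/mol, signs left aside; eight of ten gaps stay within 0.4 kcal/mol; where the gap is called at M06-2X/def2-TZVP, in 197 pairs, the order holds at ωB97M-V/def2-TZVP in 196, turns in none and is too close to call in 1; the class's count takes in this pair too.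

If a further pair of this class is in question, carry the gap over from M06-2X/def2-TZVP to ωB97M-V/def2-TZVP unchanged and allow 0.4 kcal/mol, which covers eight cases of ten; a single barrier is another matter: its median move, 1.0 kcal/mol, is at least twice the gap's, 0.2 kcal/mol; how true either level is lies outside these numbers.

This pair's gap moves by 0.2 kcal/mol, within the allowance of 0.4 kcal/mol; and the order stands: the lower barrier is the cyanomethyl member's at M06-2X/def2-TZVP and at ωB97M-V/def2-TZVP.

How often such an estimate holds was counted on some computed cases of the class; for further cases it may hold less often.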